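In `O=[N+]([O-])c1ccc([C:1]#[N+:4][N-:8][CH:2]=[CH2:6])cc1>>O=[N+]([O-])c1ccc([C:1]2=[N:4][N:8]=[CH:2][CH2:6]2)cc1`, a para-nitrophenyl group sits on C1 of the reactant, and a vinyl group, made up of C2 and C6, sits on N8. As drawn, from left to right, this step is a 1,5-electrocyclisation of an N-vinyl nitrile imine. The reactant `[CH2:6]=[CH:2][N-:8][N+:4]#[C:1]c1ccc([N+](=O)[O-])cc1` is an open chain of five atoms running from C1 through N4, N8 and C2 to C6. In this chain, C1 is triply bonded to N4, and C2 is doubly bonded to C6. N4 carries a formal positive charge and N8 a formal negative charge. The two carbon ends of the chain differ: C1 bears the aryl ring and no hydrogen, whereas the terminal methylene carbon C6 bears two hydrogens and no other group. The product `O=[N+]([O-])c1ccc([C:1]2=[N:4][N:8]=[CH:2][CH2:6]2)cc1` is a five-membered ring built from these same five atoms, with N4 and N8 adjacent and free of formal charge. One new bond appears in the drawing: C1-C6 forms and closes the ring. No bond is drawn as broken. C1-N4 drops from a triple to a double bond. N8-C2 rises to a double bond. C2-C6 drops to a single bond. C6 is the one saturated atom of the ring. Both reaction energies are differences between the reactant and the product, each at its lowest located minimum, product side less reactant side; a single level serves throughout, B3LYP-D3(BJ)/def2-SVP in the gas phase, for geometries and harmonic frequencies too; in this class one molecule becomes another; 298.15 K, every species an ideal gas at 1 atm. The electronic reaction energy of this step, -37.5 kcal/mol, becomes -34.1 kcal/mol in free energy: the correction amounts to +3.4 kcal/mol. The correction splits into +0.6 kcal/mol from zero-point energy and thermal enthalpy and +2.8 kcal/mol from the entropy term. Over all 14,077 computed steps in which one molecule becomes another, whatever their class, none larger than 26 non-hydrogen atoms, the corrections have their median at 0.0 kcal/mol; -1.7 kcal/mol to +2.8 kcal/mol holds four in five; for a step whose class is not counted, that gives: the electronic reaction energy as it stands, margin 2.8 kcal/mol. Counting this class alone, 133 steps give a median correction of +3.5 kcal/mol, four in five between +2.4 kcal/mol and +4.0 kcal/mol; this step lies inside that range. To estimate the reaction energy in free energy of a further step of this class, add 3.5 kcal/mol to its electronic reaction energy and allow 1.1 kcal/mol (how far that range reaches from its median); both margins are on the correction between the two kinds of energy, neither on the level's own error. Here the rule by the count of molecules leaves -37.5 kcal/mol as it stands, and the calculation gives -34.1 kcal/mol: a gap of 3.4 kcal/mol, outside that rule's margin of 2.8 kcal/mol. Worked with the class's median, -37.5 kcal/mol plus 3.5 kcal/mol comes to -34.0 kcal/mol, 0.1 kcal/mol from the computed -34.1 kcal/mol, inside the class's margin of 1.1 kcal/mol; here the class's rule comes nearer. This step's electronic reaction energy is better taken from ωB97M-V/def2-TZVP, which on the same geometries gives -50.7 kcal/mol.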